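Trust the drawing and nothing else for now: `[CH:3]#[N+:8][CH2-:6].O=C1OC[CH:4]=[CH:5]1>>O=C1OC[C@H:4]2[CH2:6][N:8]=[CH:3][C@@H:5]12`. On the left, C3 carries one hydrogen and a triple bond to N8, and N8 bears the formal plus charge. C6 is a methylene end on N8 and bears the formal minus charge. The other partner is a five-membered ring with an ester group built into it. C4 and C5 are its two alkene carbons, and each carries one hydrogen. C5 sits next to the carbonyl carbon of that ester group, and C4 sits next to the ring methylene that carries the ring oxygen.

The drawn changes are plain: C3-C5 forms, C6-C4 forms, and C5-C4 drops to a single bond. In the product, C3 is doubly bound to N8 and keeps its one hydrogen, C6 is a ring methylene on N8 and keeps its two, and a new ring runs through C3, N8, C6, C4 and C5. Both rings share C4 and C5, and the drawing marks these two carbons as stereocentres. As drawn, from left to right, this step is a 1,3-dipolar cycloaddition of a nitrile ylide to an alkene.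

A sceptic wants the ground rules settled ahead of any figure. Unless the sentence names something else, read every energy as electronic energy at B3LYP-D3(BJ)/def2-SVP in the gas phase and every barrier as measured from the complex of the two partners. Also, by bond order is meant the Wiberg bond order in the IAO basis.

What separates C3 from C5, and C6 from C4, at the reactant side of the path? 1% of the way along the stretch of the path in which the bonds change, the electronic energy at B3LYP-D3(BJ)/def2-SVP in the gas phase lies 2.0 kcal/mol above the complex of the two partners; C3-C5 measures 2.75 Å (bond order 0.06), C6-C4 measures 2.83 Å (0.06).

Where, then, does the transition state lie? The transition state lies at 33% of the stretch of the path in which the bonds change. What do C3-C5 and C6-C4 measure at that spot? 33% of the way along the stretch of the path in which the bonds change, the electronic energy at B3LYP-D3(BJ)/def2-SVP in the gas phase lies 6.1 kcal/mol above the complex of the two partners; C3-C5 measures 2.41 Å (bond order 0.22), C6-C4 measures 2.44 Å (0.26). How much have the two forming bonds really changed there, judged by bond order? The two forming bonds have made 24% of their change in bond order at the transition state, on average: by that measure (under 40% early, over 60% late) it is early; where it lies on the way, in per cent of the stretch, is another measure.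

How high is that saddle point, at each of the two levels? The calculation gives a 6.1 kcal/mol barrier in electronic energy above the complex of the two partners at B3LYP-D3(BJ)/def2-SVP in the gas phase. Beside it stands an 8.0 kcal/mol barrier in electronic energy above the complex of the two partners at ωB97M-V/def2-TZVP//B3LYP-D3(BJ)/def2-SVP in the gas phase. The path has a single stage.

What do C3-C5 and C6-C4 measure on the far side of the saddle point? 98% of the way along the stretch of the path in which the bonds change, the electronic energy at B3LYP-D3(BJ)/def2-SVP in the gas phase lies 53.6 kcal/mol below the complex of the two partners; C3-C5 measures 1.68 Å (bond order 0.90), C6-C4 measures 1.69 Å (0.94). At 98% of that stretch the path is not yet at its end: the energy there lies 9.7 kcal/mol above the minimum at the product end of the path. The calculation finds a reaction energy that comes to -63.3 kcal/mol in electronic energy between the minima at the two ends of the path at B3LYP-D3(BJ)/def2-SVP in the gas phase.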